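Which bonds change in the step `C[C:7](=O)[NH:2][C:4](O)=[O:3]>>[H]/[N:2]=[C:4](\O)[O:3][C:7](C)=O`, how far is its barrier corrected, and what margin belongs to a further step of its class? The bonds change in a ring of four reacting atoms at the saddle point: N2, C4, O3 and C7. A class here gathers steps in which the same bonds change; in this step a carbon-oxygen bond forms, a carbon-nitrogen bond breaks, a carbon-nitrogen single bond becomes a double bond and a carbon-oxygen double bond becomes a single bond; its fellow members are steps that start from one molecule, from two public data sets, recomputed here. Of a structure only the changing bonds, and which of them have an atom in common, decide on membership; 10 non-hydrogen atoms is the largest member's size. The reactant is one open-chain molecule, a carbamic acid whose nitrogen bears an acetyl group. N2 stands between two carbonyl carbons and carries one hydrogen. C7 is the acetyl carbon, with a methyl group and a carbonyl oxygen beside its bond to N2. C4 is the acid carbon, with a hydroxyl group and the carbonyl oxygen O3 beside its bond to N2. O3 and C7 are unbonded in the reactant and are joined through C4 and N2. The N2-C7 bond breaks and the C7-O3 bond forms, in the same step. N2-C4 rises to a double bond, and C4-O3 drops to a single bond. In the product, O3 now joins C4 to the acetyl carbon C7. C4 now bears the hydroxyl group, O3 and N2, and N2 now bears its hydrogen and C4 alone. One level throughout, B3LYP-D3(BJ)/def2-SVP, gas phase, geometries and harmonic frequencies included; in this class one molecule passes through the saddle point; each barrier is taken from the minimum at the reactant end of the path. At absolute zero the vibrations still hold energy, the zero-point energy; its change up to the saddle point corrects the electronic barrier. This step has an electronic barrier of 47.9 kcal/mol; with zero-point energy it stands at 46.0 kcal/mol: a correction of -1.9 kcal/mol. Among 111 steps of this class the correction runs from -2.8 kcal/mol to -1.6 kcal/mol in four cases of five, with -2.5 kcal/mol as its median; the step told here lies inside that range. Taking 2.5 kcal/mol off the electronic barrier of each of these steps gave the one with zero-point energy to within 0.9 kcal/mol in at least four cases in five: the margin to keep. For this step the median correction gives 45.4 kcal/mol, the computed barrier 46.0 kcal/mol: a gap of 0.6 kcal/mol, inside the margin.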